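Start with the groups in the drawing: `C/[N+:4]([CH2-:7])=[CH:6]\C#N.CO[C:2](C)=[CH2:8]>>CO[C@@:2]1(C)[CH2:7][N:4](C)[C@@H:6](C#N)[CH2:8]1`. As drawn, from left to right, this step is a 1,3-dipolar cycloaddition of an azomethine ylide to an alkene.

In the ylide, N4 carries the positive charge as drawn and bears a methyl group. It is double-bonded to C6, which has one hydrogen and the cyano group. Its remaining neighbour, C7, is a methylene end with the negative charge. In the alkene, C2 holds a methoxy group and a methyl group, while C8, the other end of that double bond, carries two hydrogens and nothing else. C6-C8 forms, joining the carbon with the cyano group to the methylene end of the alkene. C7-C2 forms, joining the methylene end of the ylide to the carbon with the methoxy and methyl groups. C8-C2 drops to a single bond, and so does N4-C6. The product is a five-membered ring of N4, C6, C8, C2 and C7, neutral as drawn, with the formal charges on N4 and C7 gone. C2 and C6 are stereocentres in the drawing, each with a defined configuration. The transition state in the calculation has the exo shape, with the methyl group on C2 as the reference group.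

No structure was relaxed in a solvent model: each such model acts on the gas-phase geometries as they are; each barrier stands above the separated molecules; one level serves throughout, B3LYP-D3(BJ)/def2-SVP, and the energies are electronic. In the gas phase this step's barrier is 6.6 kcal/mol; in a conductor-like polarizable continuum model of toluene it is 8.1 kcal/mol: a change of +1.5 kcal/mol. In the class as counted, 112 steps, this change of medium moves the barrier by +1.3 kcal/mol in the median; +1.0 kcal/mol to +1.9 kcal/mol covers eight of ten steps; this step is one of the counted; it lies within that span. If a further step of this class is in question, the barrier in the conductor-like model of toluene is estimated as the one in the gas phase plus 1.3 kcal/mol; the margin that goes with the estimate is 0.6 kcal/mol, the span's greatest distance from the median; such a margin leaves the continuum model's own error aside. With this step's own numbers the rule reads 6.6 kcal/mol plus 1.3 kcal/mol, or 7.9 kcal/mol; in the conductor-like model of toluene the calculation finds 8.1 kcal/mol; the gap, 0.2 kcal/mol, lies inside the margin; the barrier in the gas phase, left as it is, lies 1.5 kcal/mol from the value computed in the conductor-like model of toluene.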